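`C[Si](C)(C)O[C:3](=[CH2:8])[CH2:2][S:4][C:5]#[N:1]`

The bond to be made is N1-C8 and the bond to be broken is S4-C2, in the step `C[Si](C)(C)O[C:3](=[CH2:8])[CH2:2][S:4][C:5]#[N:1]>>C[Si](C)(C)O[C:3]([CH2:8][N:1]=[C:5]=[S:4])=[CH2:2]`.

The step drawn here, read from left to right, is a [3,3]-sigmatropic rearrangement of an allylic cyanate or thiocyanate to an isocyanate or isothiocyanate.

What is the reactant? Its three-carbon chain runs C2, C3, C8, with a single bond C2-C3 and a double bond C3-C8. C8 is a methylene end bearing two hydrogens. C2 is a methylene group as well, and it carries the thiocyanate group through S4. That group is the chain S4, C5, N1, with a single bond C5-S4 and a triple bond N1-C5. C5 bears only S4 and N1, and N1 stands at the end of the chain.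

What sits at C3 beyond the chain? C3 bears an oxygen atom, and this oxygen carries a trimethylsilyl group, three methyl groups on one silicon atom. The bonds of this group appear on neither list of changes.

Which other bonds change? Four bonds keep their atoms and change in order. N1-C5 drops to a double bond. C5-S4 rises to a double bond. C2-C3 rises to a double bond. C3-C8 drops to a single bond.

What shape do the reacting atoms take at the saddle point? There they form a ring of six atoms: N1, C5, S4, C2, C3 and C8.

What is new in the product? C8 now bears the isothiocyanate group through the new bond N1-C8, and C2 is the methylene end of the double bond to C3.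

Geometries from B3LYP-D3(BJ)/def2-SVP; on them electronic energies in the gas phase, barriers from the reactant at its lowest located minimum. Between B3LYP-D3(BJ)/def2-SVP and B3LYP-D3(BJ)/def2-TZVP this step's barrier moves by +0.7 kcal/mol: from 20.6 kcal/mol to 21.3 kcal/mol. The class's own record, 165 steps computed alike: a median move of -2.1 kcal/mol, eight of ten from -2.6 kcal/mol to -0.8 kcal/mol: this step lies over the upper end of that span. Add the class's median to a barrier at B3LYP-D3(BJ)/def2-SVP: in eight of ten or more of these steps the sum lay within 1.3 kcal/mol of the barrier at B3LYP-D3(BJ)/def2-TZVP; on a next step of the class allow for as much. For this step the sum did not come within the allowance: 18.5 kcal/mol, 2.8 kcal/mol from its barrier at B3LYP-D3(BJ)/def2-TZVP; with nothing added the two barriers lie 0.7 kcal/mol apart; this step is itself among the 165 steps counted. On the same geometries the more reliable ωB97M-V/def2-TZVP gives this step a barrier of 29.6 kcal/mol.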